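In `CN(C)C(=O)[C:5]1=[C:4](C)[CH2:2][O:7][C:3](=O)[CH2:9]1>>CN(C)C(=O)[C:5]([C:4](C)=[CH2:2])=[CH2:9].O=[C:3]=[O:7]`, a dimethylamide group sits on C5 and a methyl group on C4, the two ring carbons joined by the double bond. C3 carries a carbonyl oxygen, and C2 and C9 are methylene carbons.

As drawn, from left to right, this step is a retro-hetero-Diels-Alder loss of carbon dioxide from a 3,6-dihydro-2-pyranone to a diene.

What does the ring consist of? The reactant holds one six-membered ring. C4 is joined to C2, C2 to O7, O7 to C3, C3 to C9, and C9 to C5.

Which bonds are lost? Two single bonds of the ring break: C9-C3 and C2-O7. The O7-C3 bond stands between them.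

Which bonds change their order? C9-C5 rises to a double bond, and C4-C2 rises to a double bond. C5-C4 drops to a single bond. O7-C3 rises to a double bond.

What is new in the products? C2 and C9 are now the methylene ends of the diene `C=C(C)C(=C)C(=O)N(C)C`. C3 and O7 leave as carbon dioxide, `O=[C:3]=[O:7]`, in which C3 bears two double-bonded oxygens.

The two barriers told here count from the reactant at its lowest located minimum; in this class one molecule passes through the saddle point; all at B3LYP-D3(BJ)/def2-SVP in the gas phase, the geometries and harmonic frequencies too. A barrier with zero-point energy is the electronic barrier plus the change in the energy that vibrations retain at absolute zero. This step's barrier is 39.5 kcal/mol in electronic energy and 37.0 kcal/mol with zero-point energy: a correction of -2.5 kcal/mol. The class is counted over 491 steps: their median correction is -2.5 kcal/mol, and four in five of them fall between -2.8 kcal/mol and -2.1 kcal/mol; the step told here lies inside that range. For a further step of the class: its electronic barrier less 2.5 kcal/mol, margin 0.4 kcal/mol: enough in at least four of five counted steps. Here: 39.5 kcal/mol less 2.5 kcal/mol leaves 37.0 kcal/mol, against 37.0 kcal/mol computed: 0.0 kcal/mol apart, inside the margin.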